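`[BH3-:9][NH3+:4].C[Si](C)(C)C[N:1]=[CH2:3]`

Let us begin with the one thing we change: the group on N1. On the left of the board we write `C[Si](C)(C)C[N:1]=[CH2:3]`, which carries a (trimethylsilyl)methyl group there, and beside it `N#CC[N:1]=[CH2:3]`, which carries a cyanomethyl group in the same place. Each molecule meets `[BH3-:9][NH3+:4]`, and we draw the whole event for the (trimethylsilyl)methyl member as `[BH3-:9][NH3+:4].C[Si](C)(C)C[N:1]=[CH2:3]>>[BH2:9][NH2:4].C[Si](C)(C)C[NH:1][CH3:3]`. Two bonds form and two break. H4 moves from N4 to N1, H9 moves from B9 to C3, and C3-N1 drops to a single bond. The varied group therefore stands directly on an atom that takes up a new bond.

What does that group do to the barrier, and what does it do to each bond at the transition state? We put our energies on one footing: the level is ωB97M-V/def2-TZVP//B3LYP-D3(BJ)/def2-SVP in the gas phase and the energies are given in electronic energy, unless something else is named; a barrier is counted from the separated molecules. In the calculation, going from the cyanomethyl member to the (trimethylsilyl)methyl member raises the barrier in electronic energy above the separated molecules at ωB97M-V/def2-TZVP//B3LYP-D3(BJ)/def2-SVP in the gas phase by 5.3 kcal/mol, from 7.7 kcal/mol to 13.0 kcal/mol.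

Now we go through the transition states bond by bond. N1 bears the group, and the bond to ask about next is the one it is making. How long is H4-N1? H4-N1 at the transition state of the (trimethylsilyl)methyl member, 1.35 Å, is shorter than that bond at the transition state of the cyanomethyl member, 1.48 Å. H4 is still held by N4 as well, and we ask the same of that bond. H4-N4 at the transition state of the (trimethylsilyl)methyl member, 1.24 Å, is longer than that bond at the transition state of the cyanomethyl member, 1.16 Å.

Then we turn to C3, the neighbour of N1. How long is H9-C3? H9-C3 at the transition state of the (trimethylsilyl)methyl member, 1.54 Å, is longer than that bond at the transition state of the cyanomethyl member, 1.40 Å. For the bond that H9 is leaving, the optimised structures have a B9-H9 distance of 1.35 Å at the transition state of the (trimethylsilyl)methyl member and a B9-H9 distance of 1.38 Å at the transition state of the cyanomethyl member.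

We speak of progress next, and for that bond orders are Wiberg bond orders in the IAO basis, at B3LYP-D3(BJ)/def2-SVP. How far have the four bonds come? The mean share of their change in bond order that the four forming and breaking bonds have made at the transition state of the cyanomethyl member, 38%, and that at the transition state of the (trimethylsilyl)methyl member, 36%, are about the same, and the transition state is early in both members. Let us take each member on its own. H4-N1, H9-C3, H4-N4 and B9-H9 are about equally far along at the transition state of the (trimethylsilyl)methyl member. Turning to the cyanomethyl member, at the transition state of the cyanomethyl member, B9-H9 and H9-C3 are about equally far along, and at the transition state of the cyanomethyl member, H4-N4 and H4-N1 are about equally far along. Also, at the transition state of the cyanomethyl member, B9-H9 is further along than H4-N1.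

How evenly do the bonds change? The synchronicity at the transition state of the cyanomethyl member, 0.85, is smaller than that at the transition state of the (trimethylsilyl)methyl member, 0.98.

Where does the step end? The calculation finds that the reaction energy in electronic energy between the separate, relaxed molecules of the two sides at ωB97M-V/def2-TZVP//B3LYP-D3(BJ)/def2-SVP in the gas phase for the (trimethylsilyl)methyl member, -29.5 kcal/mol, is higher than that for the cyanomethyl member, -34.9 kcal/mol.

Does the barrier go along with a distance at the transition state?

In this pair the lower barrier in electronic energy above the separated molecules at ωB97M-V/def2-TZVP//B3LYP-D3(BJ)/def2-SVP in the gas phase goes with the shorter H9-C3 distance at the transition state.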